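In `CC(C)[C:6](COC/[CH:7]=[CH:3]/[CH:8]=[CH2:2])=[CH2:5]>>CC(C)[C@:6]12COC[C@@H:7]1[CH:3]=[CH:8][CH2:2][CH2:5]2` the groups near the reacting atoms can be read directly from the open chain: C6 bears an isopropyl group and the methylene end C5, and a link of methylene, oxygen and methylene runs from C6 to C7. C7 opens a conjugated pair of double bonds, with C3 and C8 inside it and the methylene carbon C2 at its far end. Across the arrow, C2-C5 forms and C7-C6 forms. C2-C8, C3-C7 and C5-C6 each drop to a single bond, and C8-C3 rises to a double bond. The product holds a six-membered carbon ring fused to a five-membered ring that contains the oxygen. As drawn, from left to right, this step is an intramolecular Diels-Alder reaction. The optimised saddle point has a trans ring fusion.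

How high does this saddle point stand, and is there one number for that height? What becomes of the number when the kind of energy or the level of theory changes?

The height is first quoted under one convention: here the level is ωB97M-V/def2-TZVP//B3LYP-D3(BJ)/def2-SVP in the gas phase, energies are told in electronic energy and a barrier is measured from the reactant at its lowest located minimum, save where something else is named. On that footing the step has a barrier that comes to 29.9 kcal/mol above the reactant at its lowest located minimum, in electronic energy at ωB97M-V/def2-TZVP//B3LYP-D3(BJ)/def2-SVP in the gas phase. This bare electronic value opens a series. Next in the series stands a barrier that comes to 30.7 kcal/mol above the reactant at its lowest located minimum, in electronic energy with zero-point energy at ωB97M-V/def2-TZVP//B3LYP-D3(BJ)/def2-SVP in the gas phase. The enthalpy of activation is the enthalpy difference between the saddle point and the reactant: electronic energy plus zero-point and thermal energy plus the pressure-volume term. For this saddle point the calculation has a barrier that comes to 29.3 kcal/mol above the reactant at its lowest located minimum, in enthalpy at ωB97M-V/def2-TZVP//B3LYP-D3(BJ)/def2-SVP in the gas phase. Free energy brings a further entry, a barrier that comes to 35.1 kcal/mol above the reactant at its lowest located minimum, in free energy (harmonic, 1 atm) at ωB97M-V/def2-TZVP//B3LYP-D3(BJ)/def2-SVP in the gas phase. At the level of the geometry, the barrier, counted from the reactant at its lowest located minimum, rises by 5.2 kcal/mol when free energy (harmonic, 1 atm) takes the place of electronic energy at B3LYP-D3(BJ)/def2-SVP in the gas phase. A separate treatment of the low modes gives a barrier that comes to 33.2 kcal/mol above the reactant at its lowest located minimum, in free energy (low modes after Grimme, 1 atm) at ωB97M-V/def2-TZVP//B3LYP-D3(BJ)/def2-SVP in the gas phase. The standard state comes last, and the harmonic treatment there has a barrier that comes to 35.1 kcal/mol above the reactant at its lowest located minimum, in free energy (harmonic, 1 M) at ωB97M-V/def2-TZVP//B3LYP-D3(BJ)/def2-SVP in the gas phase. The treatment of the low modes has a barrier that comes to 33.2 kcal/mol above the reactant at its lowest located minimum, in free energy (low modes after Grimme, 1 M) at ωB97M-V/def2-TZVP//B3LYP-D3(BJ)/def2-SVP in the gas phase.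

Now the geometries stay fixed and the level changes: the barrier in electronic energy above the reactant at its lowest located minimum in the gas phase, always with the saddle point and the minima on both sides as optimised at B3LYP-D3(BJ)/def2-SVP, comes to 25.3 kcal/mol at B3LYP-D3(BJ)/def2-SVP, 25.4 kcal/mol at B3LYP-D3(BJ)/6-31G(d), 30.6 kcal/mol at ωB97X-D/6-311+G(d,p), 28.6 kcal/mol at ωB97X-D/def2-SVP and 29.9 kcal/mol at ωB97M-V/def2-TZVP. Three shifts measure these levels against the geometry's own level. In the first case, in electronic energy in the gas phase, the change from B3LYP-D3(BJ)/def2-SVP to B3LYP-D3(BJ)/6-31G(d)//B3LYP-D3(BJ)/def2-SVP moves the barrier, counted from the reactant at its lowest located minimum, by 0.1 kcal/mol: the two values count as about the same. In the second, in electronic energy in the gas phase, the change from B3LYP-D3(BJ)/def2-SVP to ωB97X-D/def2-SVP//B3LYP-D3(BJ)/def2-SVP raises the barrier, counted from the reactant at its lowest located minimum, by 3.3 kcal/mol. In the third, in electronic energy in the gas phase, the change from B3LYP-D3(BJ)/def2-SVP to ωB97X-D/6-311+G(d,p)//B3LYP-D3(BJ)/def2-SVP raises the barrier, counted from the reactant at its lowest located minimum, by 5.3 kcal/mol.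

The path ends at the fused product. The ring closure has a reaction energy that comes to -33.0 kcal/mol between the minima at the two ends of the path, in electronic energy at ωB97M-V/def2-TZVP//B3LYP-D3(BJ)/def2-SVP in the gas phase. The geometry's own level gives a reaction energy that comes to -29.0 kcal/mol between the minima at the two ends of the path, in electronic energy at B3LYP-D3(BJ)/def2-SVP in the gas phase.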